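Question: for the step `C[NH:4][CH2:8][C:1](C)(N)[N:9](C)N>>C[NH:4][C:1](C)(N)[CH2:8][N:9](C)N`, how high is the barrier and what does the transition state look like?

The forecaster could see the drawn structures, the bonds that change, the level and the medium, and it could see no number of the calculation. In the reactant, N4 carries a methyl group and is bonded to the methylene carbon C8. C8 is joined to C1, and C1 also bears a methyl group, an amino group and N9. N9 carries a methyl group and an amino group. In the product, N4 stands on C1 and N9 stands on C8, while the carbon-carbon bond stays in place. So C1-N9 and C8-N4 break, and C1-N4 and C8-N9 form: the two nitrogens trade carbons in the same step.

The forecaster pictured a double shift in which both nitrogens would bridge the two carbons at once. It reasoned that this exchange would be costly, since two carbon-nitrogen bonds would be stretched while the carbons passed through an electron-deficient state. The lone pairs on N4 and N9 should help somewhat by donating into the carbons. The forecaster expected the amino and methyl groups on C1 to ease the positive character at that carbon. The forecaster concluded that these aids should offset only part of the cost. N9 was expected to sit between the carbons with two partial bonds of comparable length. The forecaster reasoned that C1 could hold positive charge better, so the breaking C1-N9 bond should be slightly longer than the forming C8-N9 bond. The forecaster argued that reactant and product would be alike in stability, so the transition state should be central along the path.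

The answer now comes from the calculation. The level is M06-2X/def2-TZVP//B3LYP-D3(BJ)/def2-SVP in the gas phase and the energies are given in electronic energy, unless something else is named; a barrier is counted from the minimum at the reactant end of the path. For the climb to the saddle point, the barrier in electronic energy above the minimum at the reactant end of the path in the gas phase, always with the saddle point and the minima on both sides as optimised at B3LYP-D3(BJ)/def2-SVP, comes to 84.5 kcal/mol at B3LYP-D3(BJ)/def2-SVP, 93.7 kcal/mol at ωB97M-V/def2-TZVP and 94.5 kcal/mol at M06-2X/def2-TZVP. The blind forecast of 55.0 kcal/mol for the barrier in electronic energy above the minimum at the reactant end of the path at M06-2X/def2-TZVP//B3LYP-D3(BJ)/def2-SVP in the gas phase came out 39.5 kcal/mol too low. Between the two ends, the calculation has a reaction energy of 5.0 kcal/mol in electronic energy between the minima at the two ends of the path at M06-2X/def2-TZVP//B3LYP-D3(BJ)/def2-SVP in the gas phase. At this level and between these minima, the step is more uphill than the forecaster's guess of similar stability implied.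

The saddle point itself is a ring of four atoms, C1, N4, C8 and N9, with a single imaginary frequency of 770i cm-1. On the side of the new bond to N9, the optimised structure has a C8-N9 distance of 2.12 Å at the transition state. The forecast of 2.05 Å for C8-N9 came out 0.07 Å too short, which counts as a hit. The bond that N9 gives up starts from a C1-N9 distance of 1.49 Å at the reactant end of the path and stands at a C1-N9 distance of 2.61 Å at the transition state. The forecast of 2.15 Å for C1-N9 came out 0.46 Å too short. Around N4, the same structure has a C1-N4 distance of 2.19 Å and a C8-N4 distance of 1.91 Å.

How far has each bond come? Here the charges are IAO charges and the bond orders are of Wiberg's kind, in the IAO basis, at B3LYP-D3(BJ)/def2-SVP. C1-N9 stands at 96% of its change in bond order at the transition state, and C8-N4 stands at 59% of its change in bond order. On the forming side, C8-N9 stands at 32% of its change in bond order, and C1-N4 stands at 26% of its change in bond order. On average the four forming and breaking bonds stand at 53% of their change in bond order, which goes with a synchronicity of 0.70 at the transition state. In the motion across the saddle point, C8-N4 makes up 48% of the stretching of the four forming and breaking bonds in the imaginary mode, and C8-N9 makes up 46% of the stretching of the four forming and breaking bonds in the imaginary mode. The blind forecast that the transition state would be central holds: the transition state is central.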